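`C[N:7]([N:2]=O)[CH:9](C)[C:5](=O)O`

Four atoms, C5, N2, N7 and C9, make up the ring at the saddle point in which the bonds of this step change: `C[N:7]([N:2]=O)[CH:9](C)[C:5](=O)O>>C/[N:7]=[CH:9]/C.O=[N:2][C:5](=O)O`. This step is classed by the bonds that change in it: a carbon-nitrogen bond forms, a carbon-carbon bond breaks, a nitrogen-nitrogen bond breaks and a carbon-nitrogen single bond becomes a double bond; the other members are steps that start from one molecule, taken from a public data set and computed anew, that share this pattern. Membership goes by the changing bonds and by which of them share an atom, not by what else the molecule bears; the largest member has 9 non-hydrogen atoms. The reactant `C[CH:9]([C:5](=O)O)[N:7](C)[N:2]=O` is one neutral molecule, an alanine with a methyl group and a nitroso group on its amino nitrogen. N7 is bonded to that methyl carbon, to N2 and to C9. N2, the nitroso nitrogen, bears a doubly bonded oxygen atom and has N7 as its other neighbour. C9 carries one hydrogen, a methyl group and C5, the carbon of the carboxylic acid group, which holds a carbonyl oxygen and a hydroxyl group. In this step two bonds break, C9-C5 and N7-N2, and one new bond forms, C5-N2, while C9-N7 rises to a double bond. In the imine `C/[CH:9]=[N:7]/C`, C9 has lost the carboxylic acid group and N7 has lost the nitroso group, and the double bond between them is new. In `O=[N:2][C:5](=O)O`, the new C5-N2 bond joins the nitroso nitrogen directly to the carboxylic acid carbon. The two barriers are taken from the minimum at the reactant end of the path; one level serves throughout, B3LYP-D3(BJ)/def2-SVP in the gas phase, for geometries and harmonic frequencies too; in this class one molecule passes through the saddle point. At absolute zero the vibrations still hold energy, the zero-point energy; its change up to the saddle point corrects the electronic barrier. A correction of -3.5 kcal/mol leads from this step's barrier of 63.8 kcal/mol in electronic energy to 60.3 kcal/mol with zero-point energy. Counted over 55 of the class's steps, the correction has a median of -3.0 kcal/mol; the middle four fifths reach from -3.9 kcal/mol to -1.9 kcal/mol; the step told here lies inside that range. Taking 3.0 kcal/mol off the electronic barrier of each of these steps gave the one with zero-point energy to within 1.1 kcal/mol in at least four cases in five: the margin to keep. For this step the median correction gives 60.8 kcal/mol, the computed barrier 60.3 kcal/mol: a gap of 0.5 kcal/mol, inside the margin.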